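The bonds that have to be made and broken in `CO[C:8]1=[N:1][C@H:2](Br)[CH2:4]1>>CO[C:8](/[N:1]=[CH:2]/Br)=[CH2:4]` are these: C4-C2 breaks, C4-C8 rises to a double bond, N1-C2 rises to a double bond, and C8-N1 drops to a single bond. As drawn, from left to right, this step is a four-electron ring opening of a 1-azetine. The reactant `CO[C:8]1=[N:1][C@H:2](Br)[CH2:4]1` holds a four-membered ring of three carbons and one nitrogen, linked in the sequence C8, N1, C2, C4 and back to C8. C8 carries a methoxy group through its oxygen, has its double bond to N1 and its single bond to C4, and bears no hydrogen. N1 has its ring bonds to C8 and C2 and bears neither hydrogen nor substituent. C2 is the stereocentre of the molecule: besides N1 and C4 it bears a bromine atom and one hydrogen. C4 is a methylene group, with two hydrogens, bonded to C2 and to C8. C8 and C2 share no bond: each is linked to both N1 and C4. The bond that breaks, C4-C2, joins the methylene carbon to the carbon bearing bromine. No atom enters or leaves, so reactant and product are isomers. The product `[CH2:4]=[C:8](/[N:1]=[CH:2]/Br)OC` is an open chain with two new double bonds. C4 is now a terminal methylene group on C8, which keeps the methoxy group, and C2 now bears its bromine and its hydrogen at the end of the double bond to N1, with C8 and the bromine drawn trans across N1-C2. The stereocentre at C2 is gone. On geometries from B3LYP-D3(BJ)/def2-SVP throughout: electronic energies in the gas phase, with barriers from the reactant at its lowest located minimum. Between B3LYP/def2-SVP and B3LYP-D3(BJ)/def2-SVP this step's barrier moves by -0.2 kcal/mol: from 33.1 kcal/mol to 32.9 kcal/mol. Eight of ten of the 328 steps of its class computed alike show a move between -1.3 kcal/mol and +0.3 kcal/mol, with a median of -0.3 kcal/mol: this step lies inside that span. The class's median move, -0.3 kcal/mol, is small: what counts on a next step of this class computed alike is the allowance: the barrier at B3LYP/def2-SVP with the median added came within 1.0 kcal/mol of the barrier at B3LYP-D3(BJ)/def2-SVP in eight of ten or more of these steps. Held against this step: the sum, 32.8 kcal/mol, lies 0.1 kcal/mol from the barrier at B3LYP-D3(BJ)/def2-SVP, 32.9 kcal/mol: inside the allowance.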